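The substituents of this case sit on or next to the reacting atoms, and the drawing shows where: `C[C:7](C)=[S+:3][O-:6].COC(=O)[C:5]#[C:1]C(F)(F)F>>COC(=O)[C:5]1=[C:1](C(F)(F)F)[C:7](C)(C)[S:3][O:6]1`

In the sulfine, C7 carries two methyl groups and is doubly bonded to S3. S3 bears a formal positive charge, and O6, bonded to S3 alone, bears a formal negative charge. In the alkyne, C1 and C5 are joined by a triple bond. The trifluoromethyl group sits on C1, and the methyl ester group sits on C5, so each alkyne carbon bears a different group. The two ends of the sulfine's three-atom unit are also different: C7 is a carbon, O6 an oxygen.

The drawn product, `COC(=O)[C:5]1=[C:1](C(F)(F)F)[C:7](C)(C)[S:3][O:6]1`, holds a ring of five atoms: C5, C1, C7, S3 and O6. The carbon end of the sulfine is joined to the carbon that bears the trifluoromethyl group, and the oxygen end to the carbon that bears the ester. Two bonds form, C7-C1 and O6-C5. C7-S3 drops to a single bond. C1-C5, a triple bond on the left of the arrow, stands as a double bond in the ring. The two methyl groups remain on C7, and S3 and O6 carry no substituent in the ring.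

As drawn, from left to right, this step is a 1,3-dipolar cycloaddition of a sulfine (a thiocarbonyl oxide) to an alkyne.

A drawing of this kind fixes which atoms end up joined. It is silent on heights and on sequence, and these are the matters to be examined. Does the path pass through one stage or several? Where on it does the transition state lie? How high is the barrier? And do C7-C1 and O6-C5 change together or one after the other?

Two conventions apply from here on. What follows is electronic energy at B3LYP-D3(BJ)/def2-SVP in the gas phase wherever nothing else is named, with each barrier counted from the complex of the two partners. The bond orders are of Wiberg's kind, in the IAO basis.

The number of stages comes first, since it decides how the path is to be read. The path has a single stage.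

Where along that path is the saddle point? The transition state lies at 42% of the stretch of the path in which the bonds change. Judged by how far the bond changes have come, the transition state is early.

At the saddle point the reacting atoms form a ring of five atoms, and two contacts in it are what there is to look at: C7 to C1, and O6 to C5. At 42% of the stretch of the path in which the bonds change the electronic energy at B3LYP-D3(BJ)/def2-SVP in the gas phase is 19.0 kcal/mol above the complex of the two partners, with C7-C1 at 2.24 Å (bond order 0.33), O6-C5 at 2.11 Å (0.30).

The height of this point defines the step's barrier, and the calculation gives a barrier in electronic energy above the complex of the two partners at B3LYP-D3(BJ)/def2-SVP in the gas phase that comes to 19.0 kcal/mol. Beside it stands a barrier in electronic energy above the complex of the two partners at ωB97M-V/def2-TZVP//B3LYP-D3(BJ)/def2-SVP in the gas phase that comes to 25.3 kcal/mol.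

The question of sequence remains, and it is put to each new bond in turn on the same stretch of the path. C7-C1 reaches half of its change at 52% of the stretch of the path in which the bonds change, and O6-C5 reaches half of its change at 59% of that stretch.

The same two contacts are the thing to look at once more, now toward the close of that stretch. At 99% of the stretch of the path in which the bonds change the electronic energy at B3LYP-D3(BJ)/def2-SVP in the gas phase is 28.8 kcal/mol below the complex of the two partners, with C7-C1 at 1.60 Å (bond order 0.94), O6-C5 at 1.38 Å (1.05).

The point at 99% of that stretch is not the path's end: its energy stands 22.8 kcal/mol above the minimum at the product end of the path. For the whole step the calculation gives a -51.6 kcal/mol reaction energy in electronic energy between the minima at the two ends of the path at B3LYP-D3(BJ)/def2-SVP in the gas phase. Oxidised sulfur needs a larger basis than def2-SVP. This step's reaction energy is better taken from ωB97M-V/def2-TZVP, which on the same geometries gives -44.9 kcal/mol.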